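`[Rh+2:4]<-1<-2<-3<-4(<-[n:5]5c(c(-c6ccccc6)nnc5-c5[cH:1]cccn5)N5CCC(CC5)CO)(<-[cH-]5[cH]4[cH]3[cH]2[cH]15)[O:6]C(=[O:3])C(C)(C)C`

The organic partner is a triazine ring, held on rhodium Rh4 through its ring nitrogen N5, and your question was what becomes of the pyridine ring it carries. Here is the step: `[Rh+2:4]<-1<-2<-3<-4(<-[n:5]5c(c(-c6ccccc6)nnc5-c5[cH:1]cccn5)N5CCC(CC5)CO)(<-[cH-]5[cH]4[cH]3[cH]2[cH]15)[O:6]C(=[O:3])C(C)(C)C>>[Rh+2:4]1<-2<-3<-4<-5(<-[n:5]6c(N7CCC(CC7)CO)c(nnc6-c6nccc[c:1]61)-c1ccccc1)(<-[O:6]=C([OH:3])C(C)(C)C)<-[cH]1[cH]2[cH]5[cH-]3[cH]41`. The origin of the coordinates and energies is the neural network potential OrbMol v2. The complex bears a single positive charge in all, and the counterion was left out.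

Start with the triazine. On one side of N5, a ring carbon carries a piperidine through the piperidine nitrogen, with a hydroxymethyl arm on the far side of that ring, and the carbon beyond it carries a phenyl ring. On the other side of N5 sits the pyridine ring, attached through the carbon beside its own nitrogen. C1, with H1 on it, is the neighbouring pyridine carbon. Now turn to the metal. The ligands on Rh4 at the start include cyclopentadienyl and pivalate. The pivalate holds on through O6, with O3 left free. The step is a carbon-hydrogen cleavage at rhodium in which a bound carboxylate takes the hydrogen. In the drawing Rh4-C1 and H1-O3 form while C1-H1 breaks. A new ring then runs through Rh4, N5, the triazine carbon, the pyridine carbon and C1.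

The drawing leaves some questions open. Is C1 already near the metal before the hydrogen moves? The drawing leaves it out, but at the start C1 is in contact with Rh4. How does the new metal-carbon contact develop along the path? Rh4-C1 is 2.51 Å at the outset, 2.17 Å at the top and 2.01 Å at the finish. How far along is the hydrogen transfer at the top? At the outset C1-H1 is 1.08 Å, at the top 1.26 Å, and H1-O3 goes from 1.38 Å at the top to 0.98 Å at the finish. In what line does the hydrogen travel between its two partners? The angle C1-H1-O3 is 168° at the top. What happens to the hold of the pivalate on the metal? Rh4-O6 is 2.03 Å at the outset, 2.08 Å at the top and 2.15 Å at the finish. How do the atoms around the metal sit? At the top the angle N5-Rh4-C1 is 78°, at the finish 80°, and the angle O6-Rh4-C1 measures 94° at the top.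

Now for the energies, and first a word on where they come from. OrbMol v2 imitates ωB97M-V/def2-TZVPD; a small network taught at that level on like steps corrected the electronic energies. Zero-point energy is not part of the electronic energies, while a hydrogen moves in this step. Gas-phase electronic energy is meant, counted from the starting minimum. How much does the climb cost? This step carries an activation barrier of 7.0 kcal/mol. The barrier comes from one initial conformer. Opening the carboxylate chelate comes before this step and is not in the barrier. Where does the step end up? Counted from the start, the final form is 16.6 kcal/mol lower, and that leaves 23.6 kcal/mol for the reverse step. Only this one step of the cycle was calculated.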